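`CC(=O)/[CH:5]=[N+:3](/C)[O-:4].[CH:9]#[CH:2]>>CC(=O)[C@@H:5]1[N:3](C)[O:4][CH:2]=[CH:9]1`

`C/[N+:3]([O-:4])=[CH:5]/c1ccc(F)cc1.[CH:9]#[CH:2]>>C[N:3]1[O:4][CH:2]=[CH:9][C@H:5]1c1ccc(F)cc1`

As drawn, from left to right, either reaction is a 1,3-dipolar cycloaddition of a nitrone to an alkyne.

One swap between the two structures: C5 of the nitrone carries an acetyl group in the acetyl member and a 4-fluorophenyl group in the 4-fluorophenyl member. In the acetyl member, C5 is bonded to a carbonyl carbon that bears a methyl group. In the 4-fluorophenyl member, C5 is bonded to a benzene ring with fluorine at the para position. Note for later: C5 is itself a reacting atom and gains a bond, so the varied group sits directly on a bond-forming atom.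

The rest is shared. C5 has one hydrogen and a double bond to N3. N3 carries a methyl group and a formal plus charge. O4 is singly bonded to N3 and has a formal minus charge. The partner in both members is acetylene, with the triple bond C9-C2 and one hydrogen on each carbon. Two bonds form, C5-C9 and O4-C2, and no bond breaks as drawn. C5-N3 drops to a single bond, and C9-C2 stands as a double bond in the product. Each product is a neutral five-membered ring of C5, N3, O4, C2 and C9, with the methyl group still on N3. C5 ends up with four different neighbours: hydrogen, N3, C9 and the varied group.

Both members' barriers are counted from the separated molecules; no lower barrier is named where the two lie within 1.0 kcal/mol; the energies at both levels rest on the geometries optimised at B3LYP-D3(BJ)/def2-SVP; all barriers here are electronic energies in the gas phase. The acetyl member's barrier stands at 8.6 kcal/mol and the 4-fluorophenyl member's at 11.8 kcal/mol at B3LYP-D3(BJ)/def2-SVP; the gap is 3.2 kcal/mol, and the lower barrier is the acetyl member's. At B3LYP-D3(BJ)/def2-TZVP the calculation gives 12.3 kcal/mol for the acetyl member and 16.2 kcal/mol for the 4-fluorophenyl member: the two lie 3.9 kcal/mol apart, and the acetyl member has the lower barrier. Between B3LYP-D3(BJ)/def2-SVP and B3LYP-D3(BJ)/def2-TZVP the two barriers move by +3.7 kcal/mol (the acetyl member) and +4.4 kcal/mol (the 4-fluorophenyl member); with its sign, as the 4-fluorophenyl member's barrier less the acetyl member's, the gap reads +3.2 kcal/mol and then +3.9 kcal/mol: a move of 0.7 kcal/mol. With 438 pairs of 420 reactions of this class counted, the sizes of the moves have these medians: 4.9 kcal/mol for a barrier, 0.4 kcal/mol for a gap; for eight of ten gaps the move is 0.8 kcal/mol or less; the order that is called at B3LYP-D3(BJ)/def2-SVP, in 285 pairs, stands at B3LYP-D3(BJ)/def2-TZVP in 253, is turned round in none and is too close to call in 32; this pair is one of those counted. Should a further pair of this class come up, take the gap at B3LYP-D3(BJ)/def2-SVP as the estimate of the gap at B3LYP-D3(BJ)/def2-TZVP, usually to within 0.8 kcal/mol; against a gap's 0.4 kcal/mol, a barrier's own median move is 4.9 kcal/mol: twice as much or more; these numbers leave aside how near either level comes to the truth. For this pair the gap's move is 0.7 kcal/mol: within the 0.8 kcal/mol that covers eight cases of ten; and the order stands: the lower barrier is the acetyl member's at B3LYP-D3(BJ)/def2-SVP and at B3LYP-D3(BJ)/def2-TZVP.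

How often such an estimate holds was counted on some computed cases of the class; for further cases it may hold less often.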